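Between atoms not already joined, no bond has to be made in `CC(=O)OC[C:3]1=[CH:7][C@H:1](C)[N:9]=[N:5][CH2:6]1>>CC(=O)OC[C:3](/[CH:7]=[CH:1]\C)=[CH2:6].[N:9]#[N:5]`, and two have to be broken, C1-N9 and C6-N5. The reactant is a single six-membered ring of four carbon atoms and two nitrogen atoms, with the two nitrogen atoms adjacent and joined by a double bond, and with one carbon-carbon double bond across the ring from them. C3 and C7 carry that carbon-carbon double bond. C3 bears a methylene group whose oxygen carries an acetyl group, and C7 bears one hydrogen. C1, joined to N9 and C7, bears a methyl group and one hydrogen and is the one stereogenic centre drawn. C6, joined to N5 and C3, is an unsubstituted methylene. When C1-N9 and C6-N5 break, the ring opens and N5 and N9 leave as dinitrogen, the N5-N9 bond rising to a triple bond. The remaining carbon chain is a diene: C1-C7 rises to a double bond, C3-C6 rises to a double bond, and C7-C3 drops to a single bond. C6 is now a terminal methylene, and C1, no longer stereogenic, bears its methyl group on a double bond drawn in the (Z) form.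

As drawn, this reaction is a retro-Diels-Alder loss of dinitrogen from a 3,6-dihydropyridazine to a diene; a card (the numbers of one class's reactions, counted together) of that class is counted over 48 such reactions that we have computed ourselves; they all start from a 3,6-dihydropyridazine with groups beside nitrogen and on the double bond; for each the path counted is the one that forms the new stereogenic double bond in the (Z) form. The setting: electronic energy, ωB97M-V/def2-TZVP//B3LYP-D3(BJ)/def2-SVP, the gas phase; a barrier is measured from the minimum at the reactant end of the path. The barriers on the card centre on a median of 14.0 kcal/mol and, for eight of ten, stay between 11.0 kcal/mol and 16.7 kcal/mol. Tried on its own members, each left out in turn, the median of the others misses the calculated barrier by 2.1 kcal/mol on the mean; 40% of these estimates lie within two kcal/mol. The other members' median gives this reaction 14.0 kcal/mol. This reaction's barrier from the calculation itself is 16.3 kcal/mol. The range of eight in ten of the card's barriers has this one inside it. The estimate missed by 2.3 kcal/mol, too low; that is about as large as the card's mean error of 2.1 kcal/mol. Of the two breaking bonds the card counts, in each reaction, the shorter and the longer; at the saddle point, the shorter breaking bond (C6-N5 here): between 1.71 Å and 1.84 Å in eight of ten of the card's reactions, 1.80 Å by the card's estimate, 1.84 Å in the calculation; the longer breaking bond (C1-N9 here): between 1.85 Å and 1.97 Å in eight of ten of the card's reactions, 1.88 Å by the card's estimate, 1.87 Å in the calculation.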